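The forecaster saw the structures, the bonds that change, the level and the medium, and it saw no number of the calculation. The step as drawn is `c1cccc(C(N[C@@H]2[C@@H](O)C[C@](OC)(O[C@H]2[C@@H]([C@H](O)CO)O)[C@@]([O-:2])(OC)[NH2+:6]CCC)=O)c1.[O:4]=[c:1]1cccc[nH:9]1>>O(C)[C@@]([NH:6]CCC)([C@]1(OC)C[C@H](O)[C@@H](NC(=O)c2ccccc2)[C@H]([C@H](O)[C@@H](CO)O)O1)[OH:2].c1cc[n:9][c:1]([OH:4])c1`. The drawing shows a proton relay through 2-pyridone which converts a zwitterionic tetrahedral adduct into the neutral form.

One carbon of the substrate bears N6, which carries a positive formal charge, O2, which carries a negative one, and a methoxy group. The same carbon is bonded to a six-membered ring that holds one oxygen atom. The pyridone has H9 on its ring nitrogen N9 and O4 on C1. Two bonds form, O2-H9 and H6-O4, and two break, N6-H6 and N9-H9, while O4-C1 turns into a single bond.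

From these structures the forecaster pictured the pyridone as a bridge between the two charged sites. It reasoned that the separated charges would make the substrate very high in energy, so that neutralising them should release a great deal of energy. That release was thought to outweigh the cost of the tautomer change in the pyridone. The forecaster judged the alkoxide to be a much stronger base than the deprotonated pyridone nitrogen. The forecaster concluded that the barrier should come only from coordinating the two proton motions. The transition state should be early, with both transfers concerted but asynchronous. The forecaster reasoned that the pull of the alkoxide would be the driving force, so H9 should move first and be roughly shared at the top. O2-H9 should be only moderately longer than a strongly engaged hydroxyl bond. N6-H6 should be stretched only modestly beyond its normal length, because H6 would move once the pyridone had developed anionic character at O4.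

Energies and geometries were computed with the neural network potential OrbMol v2. The scale is gas-phase electronic energy, from the path's first minimum, except where stated; at the start of the path the molecules form one complex.

The calculated step has a 4.5 kcal/mol barrier, and the blind forecast of 3.0 kcal/mol for the barrier was 1.5 kcal/mol too low. Next comes a -1.7 kcal/mol reaction energy from the first minimum to the last, where the products stay together as one complex. At this level, and from complex to complex, the step releases less energy than the forecaster's reasoning suggested. The path was traced from one initial conformer.

The reactant has an N6-H6 separation of 1.04 Å at the path's start and N9-H9 at 1.05 Å at the path's start. The product has an O2-H9 separation of 0.99 Å at the end of the path and H6-O4 at 1.01 Å at the end of the path.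

Bond orders are Wiberg values, from GFN2-xTB. The two breaking bonds show an N6-H6 bond order of 0.67 in the transition state and an N9-H9 bond order of 0.33. The two forming bonds show an O2-H9 bond order of 0.53 and an H6-O4 bond order of 0.21. The carbon-oxygen bond of the pyridone shows an O4-C1 bond order of 1.39.

The geometry of the same structure has an N9-H9 distance of 1.38 Å at the saddle point and H6-O4 at 1.47 Å at the saddle. For the bond from N6, the structure has an N6-H6 length of 1.11 Å at the transition state, and the guess of 1.14 Å for N6-H6 ended up 0.03 Å too long. On the side of O2 stands O2-H9 at 1.13 Å at the saddle, and the forecast of 1.20 Å for O2-H9 ended up 0.07 Å too long. The potential approximates ωB97M-V with def2-TZVPD. To match DFT on steps of this kind, the energy of the saddle point was lowered by three tenths of a kcal/mol.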